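Take the step `CCOC(=O)[C:4]#[N+:2][S-:9].Fc1cc(F)cc([C:7]#[N:1])c1>>CCOC(=O)[c:4]1[n:2][s:9][c:7](-c2cc(F)cc(F)c2)[n:1]1`: you have to make C4-N1 and S9-C7, and the drawn triple bonds C4-N2 and N1-C7 are gone from the right-hand side. The step drawn here, read from left to right, is a 1,3-dipolar cycloaddition of a nitrile sulfide to a cyano group.

What do you have on the left? The nitrile sulfide is an open chain: an ethyl ester group on C4, C4 triple-bonded to N2, and S9 at the far end on N2. The drawing gives N2 a formal positive charge and S9 a formal negative charge. The other molecule is a benzene ring that carries a cyano group, C7 triple-bonded to N1, and two fluorine atoms, each meta to that group.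

What stands on the right? You have one molecule with a five-membered ring, drawn aromatic, which runs C4, N2, S9, C7, N1 and closes back on C4. It carries no formal charge on any atom.

Now look at each reacting atom. What does C4 carry? On the left it has two neighbours, the ester carbon and N2; on the right it has three, with N1 as the new one. What about C7? It starts with the carbon of the benzene ring and N1, and S9 joins them on the right. S9 starts as a chain end with one neighbour, N2, and on the right it has two. N1 also starts as a chain end, bonded to C7 alone, and on the right it stands between C7 and C4.

All energies are electronic energies in the gas phase; one set of geometries, optimised at B3LYP-D3(BJ)/def2-SVP, serves both levels; by reaction energy is meant the difference between the separate, relaxed molecules of the two sides. At B3LYP-D3(BJ)/def2-SVP this step's reaction energy is -55.3 kcal/mol; at ωB97M-V/def2-TZVP it is -62.0 kcal/mol; the shift is -6.7 kcal/mol. In this class, with 68 steps counted, the median shift is -6.1 kcal/mol and eight of ten fall between -7.8 kcal/mol and -3.8 kcal/mol; this step is not among those counted; it lies inside that span. As to a further step of the class, its reaction energy at B3LYP-D3(BJ)/def2-SVP less 6.1 kcal/mol stands for the one at ωB97M-V/def2-TZVP, allowing 2.3 kcal/mol (how far that span reaches from its median); the margin is on the shift between the two levels alone, not on how accurate either level is. This step by the rule: -55.3 kcal/mol less 6.1 kcal/mol comes to -61.4 kcal/mol, against -62.0 kcal/mol at ωB97M-V/def2-TZVP, 0.6 kcal/mol away, inside the margin; without the median shift the two values lie 6.7 kcal/mol apart.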